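I start with what the forecaster could see. It had the two drawn structures, the list of bonds that change, and the questions asked. It had no energy, no length, no bond order from any calculation. I put myself in the same seat and read the structures.

Partner A is `C=[C:3]=[CH:7][NH2:2]`, which bears N2, C3, H2 and C7, and partner B is `C[C:5](=[O:9])O`, which bears C5 and O9. The whole step is `C[C:5](O)=[O:9].C=[C:3]=[CH:7][NH2:2]>>[H]/[N:2]=[CH:7]/[C:3](=C)[C:5](C)(O)[OH:9]`. I trace the atoms. In partner A, N2 carries H2 and is bonded to C7. C7 is double-bonded to C3, the central carbon of the allene. In partner B, C5 is the carbonyl carbon and O9 the carbonyl oxygen. C5 also carries a methyl group and a hydroxyl group.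

Now the changes. C5-C3 forms. O9-H2 forms. N2-H2 breaks. C7-C3 drops to a single bond. N2-C7 rises to a double bond. C5-O9 drops to a single bond. I count the ring: O9, C5, C3, C7, N2, H2. Six atoms. The product `[H]/N=C/C(=C)C(C)(O)O` has an imine on one side and a carbon with two hydroxyl groups on the other.

What did the forecaster make of this? The forecaster reasoned that the amino group should make C3 a nucleophilic carbon, so that the carbon-carbon bond would run ahead of the proton. The forecaster judged the carbonyl carbon of the acid to be weakly electrophilic, since the hydroxyl lone pair was thought to donate into it. The forecaster thought the product would have given up the stabilization of the carbonyl group. It also expected the linear allene to sit badly in the cyclic array. The forecaster concluded that the barrier should be high. The forecaster reasoned that the transition state should look like the product. It expected the bond from nitrogen to hydrogen to be substantially stretched there. It expected the proton to be roughly midway, and that the new bond to oxygen would still be the longer of the two.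

I turn to the geometry of the saddle point. The calculation gives lengths of 1.95 Å for C5-C3 and 1.55 Å for O9-H2 and 1.07 Å for N2-H2 at the transition state. For reference on the proton, the calculation gives an N2-H2 distance of 1.03 Å at the reactant end of the path. At the other end it gives an O9-H2 distance of 0.98 Å at the product end of the path and a C5-C3 distance of 1.54 Å. The saddle point has a single imaginary frequency of 536i cm-1. What moves in that mode? Of the stretching of the three forming and breaking bonds in the imaginary mode, C5-C3 makes up 51%. Of the stretching of the three forming and breaking bonds in the imaginary mode, N2-H2 makes up 6%.

How far has each bond gone? One convention is needed: the bond orders are of Wiberg's kind, in the IAO basis and the charges are IAO charges, at B3LYP-D3(BJ)/def2-SVP. C5-C3 stands at 53% of its change in bond order at the transition state. O9-H2 stands at 19% of its change in bond order, and N2-H2 stands at 20% of its change in bond order. On the whole ring event, the three forming and breaking bonds have made 31% of their change in bond order on average. As for the sequence, along the path C5-C3 changes before N2-H2. For the two bonds to the proton, along the path O9-H2 and N2-H2 change together. The path has a single stage.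

Which way does charge go? Partner A has given up 0.28 e of charge at the transition state. The orbitals can be asked as well: the gap from the HOMO of partner A to the LUMO of partner B at B3LYP-D3(BJ)/def2-SVP, 5.8 eV, is smaller than the gap from the HOMO of partner B to the LUMO of partner A at B3LYP-D3(BJ)/def2-SVP, 7.8 eV.

Now I need an energy. The convention: the level is ωB97M-V/def2-TZVP//B3LYP-D3(BJ)/def2-SVP in the gas phase and the energies are given in electronic energy, unless something else is named; a barrier is counted from the separated molecules. The calculation gives a barrier of 22.9 kcal/mol in electronic energy above the separated molecules at ωB97M-V/def2-TZVP//B3LYP-D3(BJ)/def2-SVP in the gas phase. I check the other functionals: the same saddle point gives a barrier in electronic energy above the separated molecules in the gas phase of 17.1 kcal/mol at B3LYP-D3(BJ)/def2-SVP, 23.1 kcal/mol at M06-2X/def2-TZVP and 22.9 kcal/mol at ωB97M-V/def2-TZVP. What is this climb made of? The 21.4 kcal/mol of electronic energy to distort partner A, the 23.1 kcal/mol of electronic energy to distort partner B and the electronic interaction energy of -27.4 kcal/mol between them add up to the barrier of 17.1 kcal/mol in electronic energy above the separated molecules at B3LYP-D3(BJ)/def2-SVP in the gas phase.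

Now the guesses, one at a time. On the height: the blind forecast of 36.0 kcal/mol for the barrier in electronic energy above the separated molecules at ωB97M-V/def2-TZVP//B3LYP-D3(BJ)/def2-SVP in the gas phase came out 13.1 kcal/mol too high. On the bond that is given up: the blind forecast of 1.22 Å for N2-H2 at the transition state came out 0.15 Å too long, which counts as a hit. On the bond the proton makes: the forecast of 1.28 Å for O9-H2 came out 0.27 Å too short. On the place of the saddle point along the path: the blind forecast that the transition state would be late does not hold: the saddle point is early.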